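`N[c:4]1[cH:5][nH][o:7][c:6]1=[O:9]`

Notes to self on the ring of atoms where the bonds change. At the saddle point the reacting atoms C4, C5, O7 and C6 form a ring of four. The whole step is `N[c:4]1[cH:5][nH][o:7][c:6]1=[O:9]>>N[C:4]([C@H:5]1N[O:7]1)=[C:6]=[O:9]`.

Reading the structures: the reactant `N[c:4]1[cH:5][nH][o:7][c:6]1=[O:9]` is a five-membered ring in which O7 sits between the ring nitrogen and C6, and C6 carries the outside oxygen O9. C4 bears the amino group and links C5 to C6. In the product `N[C:4](=[C:6]=[O:9])[C@H:5]1N[O:7]1` O7 is attached to C5, while it keeps its bond to nitrogen, so a three-membered ring of C5, nitrogen and O7 results. C5-O7 forms. C6-O7 breaks. C6 is then left with two neighbours, C4 and O9, and is drawn with a double bond to each. In effect O7 moves from C6 across to C5, with C4 as the atom in between.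

Questions to keep open. How high is the climb for this shift of O7? How much does that number move when the level is changed while the structures stay put? Where does the product end lie against the reactant end?

Convention for what comes next: unless something else is named, an energy here is an electronic energy at B3LYP-D3(BJ)/def2-SVP in the gas phase, and a barrier is counted from the minimum at the reactant end of the path. The saddle point and both minima were optimised at B3LYP-D3(BJ)/def2-SVP, and every other level is a single point on those structures.

For the climb itself, the calculation gives a barrier of 84.0 kcal/mol in electronic energy above the minimum at the reactant end of the path at B3LYP-D3(BJ)/def2-SVP in the gas phase. For the product end it gives a reaction energy in electronic energy between the minima at the two ends of the path at B3LYP-D3(BJ)/def2-SVP in the gas phase that comes to 56.0 kcal/mol.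

Now the other levels, one after another, starting with the same basis set. The calculation gives a barrier of 83.6 kcal/mol in electronic energy above the minimum at the reactant end of the path at B3LYP/def2-SVP//B3LYP-D3(BJ)/def2-SVP in the gas phase. Against the geometry's own level, going from B3LYP-D3(BJ)/def2-SVP to B3LYP/def2-SVP//B3LYP-D3(BJ)/def2-SVP, in electronic energy in the gas phase, moves the barrier, counted from the minimum at the reactant end of the path, by 0.4 kcal/mol, which counts as about the same. The product end comes with a reaction energy in electronic energy between the minima at the two ends of the path at B3LYP/def2-SVP//B3LYP-D3(BJ)/def2-SVP in the gas phase that comes to 55.2 kcal/mol.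

Next level in the row: the calculation gives a barrier of 86.3 kcal/mol in electronic energy above the minimum at the reactant end of the path at M06-2X/def2-TZVP//B3LYP-D3(BJ)/def2-SVP in the gas phase. Here going from B3LYP-D3(BJ)/def2-SVP to M06-2X/def2-TZVP//B3LYP-D3(BJ)/def2-SVP, in electronic energy in the gas phase, raises the barrier, counted from the minimum at the reactant end of the path, by 2.2 kcal/mol. For the two ends it gives a reaction energy in electronic energy between the minima at the two ends of the path at M06-2X/def2-TZVP//B3LYP-D3(BJ)/def2-SVP in the gas phase that comes to 50.1 kcal/mol.

Final level: the calculation gives a barrier of 82.4 kcal/mol in electronic energy above the minimum at the reactant end of the path at ωB97M-V/def2-TZVP//B3LYP-D3(BJ)/def2-SVP in the gas phase. For the two ends it gives a reaction energy in electronic energy between the minima at the two ends of the path at ωB97M-V/def2-TZVP//B3LYP-D3(BJ)/def2-SVP in the gas phase that comes to 51.1 kcal/mol. As for the shift, going from B3LYP-D3(BJ)/def2-SVP to ωB97M-V/def2-TZVP//B3LYP-D3(BJ)/def2-SVP, in electronic energy in the gas phase, lowers the barrier, counted from the minimum at the reactant end of the path, by 1.6 kcal/mol.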